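What exactly changes between the two sides of this step, atom by atom?

Start with the groups on the reacting atoms in `CC(=O)N(C)[CH2:1][C:4](=O)[CH:8]=[N+:9]=[N-:5]>>CC(=O)N(C)[CH2:1][CH:8]=[C:4]=O.[N:9]#[N:5]`: C1 is a methylene carbon bonded to an amide nitrogen that also bears a methyl group and an acetyl group, C4 is a carbonyl carbon, and C8 carries one hydrogen and the diazo group, N9 and N5. As drawn, from left to right, this step is a Wolff rearrangement.

On the left stands one molecule, the diazo ketone `CC(=O)N(C)[CH2:1][C:4](=O)[CH:8]=[N+:9]=[N-:5]`. Its chain runs from the amide nitrogen through C1 to C4 and on to C8. N9, the nitrogen bonded to C8, carries the formal positive charge, and N5 carries the formal negative one. On the right stand two molecules: the ketene `CC(=O)N(C)[CH2:1][CH:8]=[C:4]=O` and dinitrogen `[N:9]#[N:5]`, in which N9 and N5 share a triple bond and carry no formal charges. C8-N9 breaks. C1-C4 breaks as well, and C1-C8 is the new bond: the methylene carbon C1 passes from C4 to C8. C4-C8 rises to a double bond. In the ketene, C8 holds C1, its hydrogen and C4, while C4 has two neighbours, C8 and its oxygen, with a double bond to each.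

The energies are electronic, in the gas phase; the two levels differ in how the energy is computed, not in the structures: the geometries are those of B3LYP-D3(BJ)/def2-SVP; a reaction energy is the difference between the separate, relaxed molecules of the two sides. From B3LYP-D3(BJ)/def2-SVP to ωB97M-V/def2-TZVP this step's reaction energy goes from -20.9 kcal/mol to -32.9 kcal/mol, a shift of -12.0 kcal/mol. Among the 110 steps counted for this class, the median shift is -11.2 kcal/mol and eight of ten fall between -12.1 kcal/mol and -10.9 kcal/mol; this step, one of those counted, lies inside that span. Given a further step of the class, its reaction energy at B3LYP-D3(BJ)/def2-SVP less 11.2 kcal/mol stands for the one at ωB97M-V/def2-TZVP, give or take 0.9 kcal/mol, as far as that span reaches from the median; it is the shift's spread that the margin measures: how near either level comes to the true value is another matter. This step by the rule: -20.9 kcal/mol less 11.2 kcal/mol comes to -32.1 kcal/mol; the value computed at ωB97M-V/def2-TZVP is -32.9 kcal/mol, 0.8 kcal/mol away, inside the margin.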